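Which bonds have to be made and broken in `C[C@H:3]1[CH:4]=[C:6](C(=O)C(F)(F)F)[CH2:7][C:9](=O)[O:5]1>>C/[CH:3]=[CH:4]\[C:6](C(=O)C(F)(F)F)=[CH2:7].O=[C:9]=[O:5]`? Two bonds break, C7-C9 and C3-O5, and no two atoms that stand apart in the reactant become bonded. So you are looking at one molecule going in and two coming out.

Now walk round the ring of `C[C@H:3]1[CH:4]=[C:6](C(=O)C(F)(F)F)[CH2:7][C:9](=O)[O:5]1`, starting at O5. O5 is joined to C3, which bears the methyl group. C3 is joined to C4, and C4 has a double bond to C6. C6 carries the trifluoroacetyl group and is joined to the methylene carbon C7. C7 is joined to the carbonyl carbon C9, and C9 is joined to O5. Count them: six ring atoms, and the ring is a cyclic ester.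

Which atoms leave? C9 and O5 go off with the carbonyl oxygen as `O=[C:9]=[O:5]`. O5-C9 rises to a double bond, and the carbonyl oxygen keeps the double bond it already has to C9.

And what stays? C3, C4, C6 and C7 remain as a chain of four carbons, the diene `[CH2:7]=[C:6](/[CH:4]=[CH:3]\C)C(=O)C(F)(F)F`. C4-C3 rises to a double bond, C7-C6 rises to a double bond, and C6-C4 drops to a single bond. The methyl group stays on C3, and the trifluoroacetyl group stays on C6, beside the methylene end at C7. C3 is a stereocentre in the reactant; in the diene it is a doubly bonded carbon, so the stereocentre is gone.

Go round the ring once more and you see that each of its six bonds changes. No hydrogen moves: C7 is a methylene carbon on both sides of the arrow. How high is the barrier for taking this ring apart?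

Energies are electronic, at B3LYP-D3(BJ)/def2-SVP; the barrier is counted from the minimum at the reactant end of the path; each number in a solvent rests on single points at the gas-phase geometries and is set against the gas phase; 0.5 kcal/mol or less counts as about the same. For this step the calculation arrives at a barrier of 47.4 kcal/mol in the gas phase. Acetonitrile lowers the barrier by 1.1 kcal/mol in the conductor-like model and lowers it by 0.8 kcal/mol in SMD. Toluene lowers the barrier by 0.4 kcal/mol in the conductor-like model and lowers it by 0.1 kcal/mol in SMD: both count as about the same as in the gas phase. In the conductor-like model the barrier comes out 0.7 kcal/mol lower in acetonitrile than in toluene. The charges are IAO charges. The labelled atoms are the ring atoms of the reactant as drawn, C3, C4, O5, C6, C7 and C9, and at them C7-C9 and C3-O5 break, C4-C3, C7-C6 and O5-C9 rise to double bonds, and C6-C4 drops to a single bond. The labelled atoms bear 0.11 e more charge, whatever its sign, at the transition state than at the reactant end of the path. Of every 100 steps computed alike whose labelled atoms bear over 0.10 e more charge, signs aside, at the transition state, acetonitrile in the conductor-like model lowers the barrier in 64, leaves it about the same in 20 and raises it in 16: this step is one of the 64 with the lower barrier; in SMD acetonitrile lowers this step's barrier. On the same geometries the more reliable ωB97M-V/def2-TZVP gives this step a gas-phase barrier of 54.9 kcal/mol.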